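What can be read off the drawing before anything is computed? The methoxy member runs `CO[C:8]([CH:5]=[CH2:1])=[CH2:6].O=C1C=CC(=O)[CH:3]=[C:2]1Cl>>CO[C:8]1=[CH:5][CH2:1][C@:2]2(Cl)C(=O)C=CC(=O)[C@@H:3]2[CH2:6]1`, and the fluoro member runs `F[C:8]([CH:5]=[CH2:1])=[CH2:6].O=C1C=CC(=O)[CH:3]=[C:2]1Cl>>O=C1C=CC(=O)[C@H:3]2[CH2:6][C:8](F)=[CH:5][CH2:1][C@@:2]12Cl`. The dienophile is the same in both: C2 carries the chlorine, C3 carries a hydrogen, and both carbons belong to its ring. Two bonds form, C1-C2 and C6-C3, and a new ring of six carbons closes. As drawn, C1-C5 and C8-C6 drop to single bonds, C5-C8 rises to a double bond, and C2-C3 drops to a single bond.

The one thing that varies is the group on C8. That carbon forms no new bond to the dienophile, but it is bonded directly to C6, which does. C8 therefore stands next to a reacting atom and carries the varied group.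

What should such a group do? The forecaster reasoned that the dienophile was strongly electron-poor and that the reaction would hang on donation from the diene. The forecaster argued that the methoxy group would push density onto the diene and make it far more nucleophilic. The forecaster thought fluorine would do little for the diene's occupied orbital and would pull density away from the reacting ends. The forecaster expected the methoxy member to have the lower barrier by a clear gap.

The level is ωB97M-V/def2-TZVP//B3LYP-D3(BJ)/def2-SVP in the gas phase and the energies are given in electronic energy, unless something else is named; a barrier is counted from the separated molecules. On the order of the two members, the blind forecast that the methoxy member would have the lower barrier holds: the barrier in electronic energy above the separated molecules at ωB97M-V/def2-TZVP//B3LYP-D3(BJ)/def2-SVP in the gas phase for the fluoro member, 15.9 kcal/mol, is higher than that for the methoxy member, 13.5 kcal/mol. The blind forecast of 5.0 kcal/mol for the gap by which the methoxy member would lie below the other, both barriers taken in electronic energy above the separated molecules at ωB97M-V/def2-TZVP//B3LYP-D3(BJ)/def2-SVP in the gas phase, came out 2.6 kcal/mol too large. From the fluoro member to the methoxy member, the barrier in electronic energy above the separated molecules at ωB97M-V/def2-TZVP//B3LYP-D3(BJ)/def2-SVP in the gas phase of the methoxy member lies 2.4 kcal/mol below that of the fluoro member.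

A barrier alone says nothing about the bonds, and what has to be known next is how each transition state is built. Charges are IAO charges and bond orders are Wiberg bond orders in the IAO basis, at B3LYP-D3(BJ)/def2-SVP. How far along the path does each one sit? The transition state is early in both members. Where do the two members stand alike? The two members are about the same in the mean share of their change in bond order that the two forming bonds have made, the charge on C1, the charge on C6 and the charge on C3, all at the transition state.

That leaves the question of how the two forming bonds share the work. C6-C3 closes at the carbon beside C8, and C1-C2 closes at the other end of the diene. At the transition state of the fluoro member, C6-C3 is further along than C1-C2, and at the transition state of the methoxy member, C1-C2 is less advanced than C6-C3. How evenly, then, do the two bonds change? The synchronicity at the transition state of the fluoro member, 0.73, is larger than that at the transition state of the methoxy member, 0.48.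

C2 is the atom that carries the chlorine, and what charge does it hold? The charge on C2 at the transition state of the fluoro member, -0.08 e, is more positive than that at the transition state of the methoxy member, -0.11 e.

Where does each step end? The methoxy member comes to a reaction energy for the methoxy member of -46.1 kcal/mol in electronic energy between the separate, relaxed molecules of the two sides at ωB97M-V/def2-TZVP//B3LYP-D3(BJ)/def2-SVP in the gas phase. The fluoro member comes to a reaction energy for the fluoro member of -45.1 kcal/mol in electronic energy between the separate, relaxed molecules of the two sides at ωB97M-V/def2-TZVP//B3LYP-D3(BJ)/def2-SVP in the gas phase.

One check remains: what do the two barriers come to with the method that supplied the geometries? The barrier in electronic energy above the separated molecules at B3LYP-D3(BJ)/def2-SVP in the gas phase for the methoxy member, 5.1 kcal/mol, is lower than that for the fluoro member, 9.0 kcal/mol.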